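`CC[S@:9](=O)[O:3][CH2:2][C:4]#[C:6]C(C)(C)C`

The sulfinate sulfur S9 bears an ethyl group and a doubly bonded oxygen, and the alkyne carbon C6 bears a tert-butyl group: `CC[S@:9](=O)[O:3][CH2:2][C:4]#[C:6]C(C)(C)C>>CC[S@:9](=O)(=[O:3])[C:6](C(C)(C)C)=[C:4]=[CH2:2]`. The step drawn here, read from left to right, is a [2,3] rearrangement of a propargyl sulfinate to an allenyl sulfone. In the reactant, O3 carries two single bonds, one to S9 and one to the methylene carbon C2. C2 holds two hydrogens and is attached to C4, which has no hydrogen and is joined to C6 by a triple bond. The reacting atoms S9, O3, C2, C4 and C6 form a ring of five atoms at the saddle point. The C2-O3 bond breaks, and the C6-S9 bond forms. The triple bond C6-C4 drops to a double bond, C4-C2 rises to a double bond, and O3-S9 rises to a double bond. In the product, C4 carries one double bond to C6 and another to the terminal methylene carbon C2. O3 is a terminal oxygen on S9, which holds three substituents in the reactant and four in the product. Barriers are heights above the reactant at its lowest located minimum; nothing was optimised in a solvent model: the gas-phase geometries are kept, and the energy in such a model is computed on them as they are; the barriers told here are electronic energies, all at B3LYP-D3(BJ)/def2-SVP. In the gas phase this step's barrier is 31.9 kcal/mol; in a conductor-like polarizable continuum model of toluene it is 30.8 kcal/mol; the shift with the change of medium is -1.1 kcal/mol. Taking the 79 counted steps of the class together, eight of ten shifts lie from -1.6 kcal/mol to -0.7 kcal/mol, around a median of -1.0 kcal/mol; this step, itself counted, lies within that span. For a further step that belongs to this class, take 1.0 kcal/mol off the value in the gas phase, and the result estimates that step's barrier in the conductor-like model of toluene, the margin being 0.6 kcal/mol (so far does the span reach from its median); the margin tells how well the one medium's barrier can stand in for the other's, nothing on the continuum model's accuracy; at 0.6 kcal/mol the margin is over half of the median's 1.0 kcal/mol: the rule says which way the barrier shifts rather than how far. Carried out on this step, the rule gives 31.9 kcal/mol less 1.0 kcal/mol, that is 30.9 kcal/mol; computed in the conductor-like model of toluene, the barrier is 30.8 kcal/mol, and that leaves 0.1 kcal/mol, inside the margin; with nothing taken off the gap would be 1.1 kcal/mol.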